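`C[CH:8](C)[C:6](C)(C)[O:2][CH:5]=[O:9]`

Student: when you say "the barrier" of this step, which number do you mean, given that the calculation offers several?

Tutor: Good question, and we start with the structures. The ester oxygen O2 sits on C6, a carbon that also carries two methyl groups. On its other side O2 is joined to C5, which bears one hydrogen and the doubly bonded oxygen O9. Next to C6 stands C8, with two methyl groups and one hydrogen, H8. Here is the step as drawn: `C[CH:8](C)[C:6](C)(C)[O:2][CH:5]=[O:9]>>C[C:8](C)=[C:6](C)C.[O:2]=[CH:5][OH:9]`.

The step drawn here, read from left to right, is an ester pyrolysis (syn elimination of an acid from a carboxylic or carbonic ester).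

Read across the arrow, H8-O9 forms, H8-C8 breaks and C6-O2 breaks. In the same step C8-C6 rises to a double bond, O2-C5 rises to a double bond, and C5-O9 drops to a single bond. At the transition state the reacting atoms form a ring of six atoms.

One saddle point, then, and several ways of quoting it. How high does it lie? From which starting point is the height counted? Does the number stay put at another level of theory, or in another medium?

We need a convention before any energy: energies are given in electronic energy at ωB97M-V/def2-TZVP//B3LYP-D3(BJ)/def2-SVP in the gas phase, unless something else is named, and a barrier is counted from the reactant at its lowest located minimum. On that count the step has a barrier of 46.0 kcal/mol in electronic energy above the reactant at its lowest located minimum at ωB97M-V/def2-TZVP//B3LYP-D3(BJ)/def2-SVP in the gas phase.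

Now the starting point. The left of the arrow holds one molecule. Its path has a starting point of its own, and the calculation returns a barrier of 46.0 kcal/mol in electronic energy above the minimum at the reactant end of the path at ωB97M-V/def2-TZVP//B3LYP-D3(BJ)/def2-SVP in the gas phase.

Next comes the level of theory. Keeping the structures of the saddle point and of the minima on both sides as B3LYP-D3(BJ)/def2-SVP gave them, the barrier in electronic energy above the reactant at its lowest located minimum in the gas phase is 40.8 kcal/mol at B3LYP-D3(BJ)/def2-SVP, 42.9 kcal/mol at B3LYP/6-31G(d), 49.1 kcal/mol at M06-2X/6-311+G(d,p), 44.9 kcal/mol at ωB97X-D/def2-TZVP and 46.0 kcal/mol at ωB97M-V/def2-TZVP.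

Each of these can also be read as a shift against the level of the geometry. Take them one at a time: in electronic energy in the gas phase, the change from B3LYP-D3(BJ)/def2-SVP to B3LYP/6-31G(d)//B3LYP-D3(BJ)/def2-SVP raises the barrier, counted from the reactant at its lowest located minimum, by 2.1 kcal/mol. Next, in electronic energy in the gas phase, the change from B3LYP-D3(BJ)/def2-SVP to ωB97X-D/def2-TZVP//B3LYP-D3(BJ)/def2-SVP raises the barrier, counted from the reactant at its lowest located minimum, by 4.1 kcal/mol. And then, in electronic energy in the gas phase, the change from B3LYP-D3(BJ)/def2-SVP to M06-2X/6-311+G(d,p)//B3LYP-D3(BJ)/def2-SVP raises the barrier, counted from the reactant at its lowest located minimum, by 8.3 kcal/mol.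

Last comes the medium. Take one solvent with its two models: going from the gas phase to a conductor-like polarizable continuum model of acetonitrile at B3LYP-D3(BJ)/def2-SVP, in electronic energy, lowers the barrier, counted from the reactant at its lowest located minimum, by 2.9 kcal/mol, and going from the gas phase to the SMD (solvation model based on density) continuum model of acetonitrile at B3LYP-D3(BJ)/def2-SVP, in electronic energy, lowers the barrier, counted from the reactant at its lowest located minimum, by 2.4 kcal/mol. The other solvent gets the same pair: going from the gas phase to a conductor-like polarizable continuum model of toluene at B3LYP-D3(BJ)/def2-SVP, in electronic energy, lowers the barrier, counted from the reactant at its lowest located minimum, by 1.6 kcal/mol, and going from the gas phase to the SMD (solvation model based on density) continuum model of toluene at B3LYP-D3(BJ)/def2-SVP, in electronic energy, lowers the barrier, counted from the reactant at its lowest located minimum, by 1.2 kcal/mol.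

Where does the step lead? The path ends with a reaction energy of 7.9 kcal/mol in electronic energy between the minima at the two ends of the path at B3LYP-D3(BJ)/def2-SVP in the gas phase. The calculation also has a reaction energy of 9.9 kcal/mol in electronic energy between the minima at the two ends of the path at ωB97M-V/def2-TZVP//B3LYP-D3(BJ)/def2-SVP in the gas phase.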